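I start from the drawing: `FC[C:9](CF)=[O+:5][O-:4].Fc1ccccc1C[OH:2]>>FC[C:9](CF)([O:5][OH:4])[O:2]Cc1ccccc1F`. C9-O2 has to form. O4-H2 has to form. O2-H2 has to break. C9-O5 drops to a single bond. That makes two new bonds and one lost.

As drawn, from left to right, this step is an addition of the O-H bond of a single water or alcohol molecule across a carbonyl oxide, computed in the gas phase.

Now I sort out who brings what. Partner A is `[O-:4][O+:5]=[C:9](CF)CF`, which bears O4, O5 and C9, and partner B is `[OH:2]Cc1ccccc1F`, which bears H2 and O2. C9 carries two fluoromethyl groups. O5 is bonded to C9 and O4. O5 bears the formal positive charge, and O4 bears the negative one. O2 carries H2 and a methylene group joined to a fluorinated benzene ring.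

I have four questions. Where does H2 stand at the saddle point? Do the bonds change in one stage or in two? What does it cost to bend each partner? How high is the climb, and where does the step end?

I take the geometry now. H2 begins on O2, with an O2-H2 distance of 0.99 Å at the reactant end of the path. The product has a C9-O2 distance of 1.40 Å at the product end of the path and an O4-H2 distance of 0.97 Å. The optimised saddle point has lengths of 2.01 Å for C9-O2 and 1.42 Å for O4-H2 and 1.09 Å for O2-H2 at the transition state. So H2 is still on the side of its old oxygen. The saddle point also has a single imaginary frequency of 482i cm-1. What moves in that mode? Of the stretching of the three forming and breaking bonds in the imaginary mode, O4-H2 makes up 63%.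

Next I fix how far the bonds have come. By bond order is meant the Wiberg bond order in the IAO basis, by charge the IAO charge, at B3LYP-D3(BJ)/def2-SVP. On average the three forming and breaking bonds stand at 27% of their change in bond order at the transition state, and the transition state is early. I turn to the shape of the path. Along the path the bonds change in one stage, and along the path O4-H2 and O2-H2 change together.

That settles the geometry, so I move to energies. Here the level is ωB97M-V/def2-TZVP//B3LYP-D3(BJ)/def2-SVP in the gas phase, energies are told in electronic energy and a barrier is measured from the complex of the two partners, save where something else is named. The climb comes out as a barrier of 10.6 kcal/mol at ωB97M-V/def2-TZVP//B3LYP-D3(BJ)/def2-SVP in the gas phase, in electronic energy, above the complex of the two partners. What goes into bending the partners? The electronic distortion energy of partner B at B3LYP-D3(BJ)/def2-SVP in the gas phase, 9.5 kcal/mol, is smaller than that of partner A, 16.4 kcal/mol. Set against that cost is an electronic interaction energy of -36.0 kcal/mol between the two distorted partners at the transition state at B3LYP-D3(BJ)/def2-SVP in the gas phase.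

One question remains: where does the step end? The calculation closes it with a -31.1 kcal/mol reaction energy at ωB97M-V/def2-TZVP//B3LYP-D3(BJ)/def2-SVP in the gas phase, in electronic energy, between the minima at the two ends of the path.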